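What could the forecaster see, and what stayed hidden from it? It saw the structures, the bonds that change, the level and the medium. It saw no number of the calculation. The step as drawn is `[Br:5][CH2:1]CCC[N:7](Cc1c2c(c(O)nc(O)n2)[nH]c1)[C@@H](CNS(=O)(=O)N)CO>>n1c(O)nc(O)c2c1c(C[N+:7]1([C@H](CO)CNS(N)(=O)=O)CCC[CH2:1]1)c[nH]2.[Br-:5]`. The change drawn is a displacement of bromide by an amine of the same chain, which closes a ring. In the reactant N7 carries three carbon arms: the chain that ends at C1, the methylene group joined to the bicyclic unit, and the branched carbon of the side chain. C1 holds Br5. N7-C1 forms and C1-Br5 breaks. The product holds a five-membered ring with a positive charge on its nitrogen, and a bromide ion stands beside it.

What has to be known? The height of the barrier and the lengths of these two bonds at the transition state. The forecaster reasoned that a neutral molecule becomes a separated cation and anion here, and that nothing pays for this separation in the gas phase. It concluded that the transition state should be fairly late and strongly polar. The forecaster judged that five-membered ring closure, an unhindered primary C1 and a good leaving group should lower the barrier. It thought the electron-poor substituents should reduce the nucleophilicity of N7 a little. The forecaster argued that the hydroxyl group and the sulfamide hydrogens could stabilise the departing bromide. From these reasons the forecaster inferred one value for the barrier. It pictured C1-Br5 stretched beyond its normal length. It pictured N7-C1 as moderately longer than the final bond in the ring, and that should reflect the late character needed to build the ion pair.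

What stands behind the numbers? Behind both energies and geometries stands a neural network potential named OrbMol v2. Values are gas-phase free energy (low modes after Grimme, 298 K, 1 atm), measured from the path's first minimum.

How do the two sides of the step compare? The calculation places them at a reaction energy of -3.0 kcal/mol between the path's two minima, where the products stay together as an ion pair. And how high is the step? The computed answer is a 26.1 kcal/mol barrier. The blind guess of 23.0 kcal/mol for the barrier lies 3.1 kcal/mol under the calculated value. A single starting conformer underlies the barrier.

Which lengths serve as reference for the two bonds? The reactant has C1-Br5 measuring 1.95 Å in the path's first minimum, and the product has N7-C1 of length 1.53 Å at the product end of the path. How far have the bonds changed at the saddle point? GFN2-xTB supplied the bond orders, of Wiberg's kind. The saddle point shows an N7-C1 bond order of 0.35 in the transition state and a C1-Br5 bond order of 0.51.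

What length does the forming bond have there? The optimised structure shows an N7-C1 distance of 2.01 Å in the transition state. The guess of 2.03 Å for N7-C1 is 0.02 Å longer than the calculated value. And the breaking bond? In the calculation the answer is C1-Br5 measuring 2.54 Å in the transition state. The guess of 2.58 Å for C1-Br5 is 0.04 Å longer than the calculated value. The potential aims to copy ωB97M-V/def2-TZVPD.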